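The reactant `[SiH3:1][CH2:3][CH2:4][F:8]` carries a silyl group with three hydrogens on C3 and a fluorine on the neighbouring carbon C4. Each of these two carbons is a methylene group, and neither bears any other substituent. The reaction as drawn is `[SiH3:1][CH2:3][CH2:4][F:8]>>[SiH3:1][F:8].[CH2:3]=[CH2:4]`. As drawn, from left to right, this step is a four-centre beta-elimination of a 2-substituted ethylsilane. In the drawing, Si1-F8 forms, Si1-C3 breaks and C4-F8 breaks. C3-C4 rises to a double bond, and the products are two separate molecules.

From these structures, a forecaster can weigh the bonds lost against the bonds gained. The forecaster judged the carbon-fluorine bond to be strong and the silicon-carbon bond to be moderate. It reasoned that the silicon-fluorine bond would be among the strongest single bonds available. That gain was expected to outweigh the loss of the carbon-fluorine bond by a large margin. The new pi bond was expected to roughly compensate for the lost silicon-carbon bond. The forecaster concluded that the step should run clearly downhill. For the climb, the forecaster reasoned that silicon would stabilise the bridging geometry. Such a path should then be much easier than a purely carbon analogue. It expected substantial stretching of the carbon-fluorine bond before the silicon-fluorine interaction developed.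

The calculation can now speak to both questions. What follows is electronic energy at ωB97M-V/def2-TZVP on geometries from B3LYP-D3(BJ)/def2-SVP in the gas phase wherever nothing else is named, with each barrier counted from the reactant at its lowest located minimum. For this saddle point the calculation finds a barrier in electronic energy above the reactant at its lowest located minimum at ωB97M-V/def2-TZVP//B3LYP-D3(BJ)/def2-SVP in the gas phase that comes to 33.3 kcal/mol. On the height of the climb, the blind forecast of 44.0 kcal/mol for the barrier in electronic energy above the reactant at its lowest located minimum at ωB97M-V/def2-TZVP//B3LYP-D3(BJ)/def2-SVP in the gas phase was 10.7 kcal/mol too high.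

A second starting point is the minimum at the reactant end of the path. Counting from there yields a barrier in electronic energy above the minimum at the reactant end of the path at ωB97M-V/def2-TZVP//B3LYP-D3(BJ)/def2-SVP in the gas phase that comes to 33.3 kcal/mol.

Turning to the level of theory, with the saddle point and the minima on both sides kept as optimised at B3LYP-D3(BJ)/def2-SVP, the barrier in electronic energy above the reactant at its lowest located minimum in the gas phase comes to 36.2 kcal/mol at B3LYP-D3(BJ)/def2-SVP, 34.2 kcal/mol at B3LYP/6-31G(d), 38.0 kcal/mol at PBE0-D3(BJ)/def2-SVP, 39.6 kcal/mol at ωB97X-D/def2-SVP and 33.3 kcal/mol at ωB97M-V/def2-TZVP. Each shift can also be stated on its own. In the first of these comparisons, going from B3LYP-D3(BJ)/def2-SVP to B3LYP/6-31G(d)//B3LYP-D3(BJ)/def2-SVP, in electronic energy in the gas phase, lowers the barrier, counted from the reactant at its lowest located minimum, by 2.0 kcal/mol. The next comparison is this one: going from B3LYP-D3(BJ)/def2-SVP to PBE0-D3(BJ)/def2-SVP//B3LYP-D3(BJ)/def2-SVP, in electronic energy in the gas phase, raises the barrier, counted from the reactant at its lowest located minimum, by 1.8 kcal/mol. The third concerns a range-separated functional, and going from B3LYP-D3(BJ)/def2-SVP to ωB97X-D/def2-SVP//B3LYP-D3(BJ)/def2-SVP, in electronic energy in the gas phase, raises the barrier, counted from the reactant at its lowest located minimum, by 3.4 kcal/mol.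

Continuum models of a solvent come last. For the polar medium, going from the gas phase to a conductor-like polarizable continuum model of acetonitrile at B3LYP-D3(BJ)/def2-SVP, in electronic energy, lowers the barrier, counted from the reactant at its lowest located minimum, by 1.9 kcal/mol. With the second model of that medium, going from the gas phase to the SMD (solvation model based on density) continuum model of acetonitrile at B3LYP-D3(BJ)/def2-SVP, in electronic energy, lowers the barrier, counted from the reactant at its lowest located minimum, by 2.0 kcal/mol. For the remaining medium, going from the gas phase to the SMD (solvation model based on density) continuum model of toluene at B3LYP-D3(BJ)/def2-SVP, in electronic energy, moves the barrier, counted from the reactant at its lowest located minimum, by 0.8 kcal/mol, which counts as about the same.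

The step leads on to its products. The path ends on a reaction energy in electronic energy between the minima at the two ends of the path at ωB97M-V/def2-TZVP//B3LYP-D3(BJ)/def2-SVP in the gas phase that comes to -15.6 kcal/mol. Beside it stands a reaction energy in electronic energy between the minima at the two ends of the path at B3LYP-D3(BJ)/def2-SVP in the gas phase that comes to -10.8 kcal/mol. The calculation adds a reaction energy in electronic energy between the separate, relaxed molecules of the two sides at ωB97M-V/def2-TZVP//B3LYP-D3(BJ)/def2-SVP in the gas phase that comes to -13.7 kcal/mol. The blind forecast of -26.0 kcal/mol for the reaction energy in electronic energy between the separate, relaxed molecules of the two sides at ωB97M-V/def2-TZVP//B3LYP-D3(BJ)/def2-SVP in the gas phase was 12.3 kcal/mol too low.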